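The reaction as drawn is `c1(-c2c(nc([nH]2)-c2ccccc2)-c2ccn[n:2]c2)cc(c(Cl)cc1)O.[CH3:1][Cl:4]>>c1(ccn[n+:2](c1)[CH3:1])-c1c([nH]c(-c2ccccc2)n1)-c1cc(c(Cl)cc1)O.[Cl-:4]`. In the substrate, N2 is one of two adjacent nitrogens in a six-membered ring. Its neighbours are the other ring nitrogen and a ring carbon bearing hydrogen, and that carbon is bonded to the ring carbon carrying a five-membered ring with two nitrogens. This five-membered ring holds a phenyl group and a second benzene ring, which bears a hydroxyl group and a chlorine. In the chloromethane, C1 carries three hydrogens and Cl4. In the product, N2 bears a methyl group and a formal positive charge, and Cl4 stands apart as chloride. Between the two sides the N2-C1 bond forms and the C1-Cl4 bond breaks. As drawn, the step is an SN2 attack on an alkyl halide by the ring nitrogen of a pyridine-type ring.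

What height belongs to this step? Does that height change with the kind of energy, and with the zero from which it is counted? For what comes next, gas-phase electronic energy is meant, counted from the separate molecules, where nothing else is named. The energies and geometries stem from a neural network potential named OrbMol v2. The step has a barrier that comes to 28.3 kcal/mol in electronic energy above the isolated molecules. The path started from one starting conformer.

The next kind of energy on hand is free energy. In the treatment of low modes after Grimme, each vibration's entropy lies between that of a harmonic oscillator and that of a free rotor, the softer vibrations lying closer to the rotor, while zero-point energy and enthalpy stay harmonic. Free energy (298 K and 1 atm, Grimme's treatment of low modes) instead of electronic energy lifts the barrier counted from the isolated molecules by 12.3 kcal/mol. The same saddle point also carries a barrier that comes to 40.6 kcal/mol in free energy above the separated molecules.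

From where is the barrier counted? Two partners offer two zeros: the molecules apart, or the pair they form. The electronic barrier is 5.0 kcal/mol higher from the complex of the two partners than from the separated molecules. For the saddle point this means a barrier that comes to 33.3 kcal/mol in electronic energy above the partners' complex. Its counterpart among the free energies is a barrier that comes to 34.8 kcal/mol in free energy above the partners' complex. The potential imitates ωB97M-V with def2-TZVPD.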